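`Cc1ccc[n:6]c1.CC(C)[C:7](=[O:3])[O:8][OH:9]`

N6 is a ring atom of the six-membered ring of `Cc1ccc[n:6]c1`: both ring carbons next to it carry hydrogen, and the methyl group stands on the next carbon along, on one side. In `CC(C)[C:7](=[O:3])[O:8][OH:9]`, C7 carries an isopropyl group, a doubly bonded O3 and a singly bonded O8; O8 is joined to O9, and O9 bears H9. On the right of the arrow stand `Cc1ccc[n+:6]([O-:9])c1` and `CC(C)[C:7]([OH:3])=[O:8]`. The step drawn here, read from left to right, is an oxidation of a pyridine at nitrogen to its N-oxide by a peracid. Four drawn bonds change at the reacting atoms. N6-O9 forms and O9-O8 breaks, which moves O9 from the peracid onto the ring nitrogen. O9-H9 breaks and H9-O3 forms, which places H9 on the oxygen drawn as the carbonyl oxygen of the peracid. C7-O3 drops to a single bond and O8-C7 rises to a double bond. What is new on the ring side is a formal positive charge on N6 and a formal negative charge on O9. The acid now has O3 as its hydroxyl oxygen and O8 as its carbonyl oxygen. Both barriers are electronic energies in the gas phase, counted from the separated molecules, on geometries from B3LYP-D3(BJ)/def2-SVP. This step's barrier reads 25.9 kcal/mol at M06-2X/def2-TZVP and 22.2 kcal/mol at ωB97M-V/def2-TZVP, a move by -3.7 kcal/mol. In its class the 58 steps computed alike have a median move of -3.8 kcal/mol; eight of ten are found in the span from -4.0 kcal/mol to -3.6 kcal/mol: this step lies inside that span. For a next step computed alike expect the barrier at ωB97M-V/def2-TZVP within 0.2 kcal/mol of its barrier at M06-2X/def2-TZVP plus the class's median: it held in eight of ten or more of these steps. This step itself: 25.9 kcal/mol at M06-2X/def2-TZVP against 22.2 kcal/mol at ωB97M-V/def2-TZVP, 3.7 kcal/mol apart; with the median added 22.1 kcal/mol, 0.1 kcal/mol apart: within the allowance. This step does not belong to the 58 steps counted.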